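Which groups sit on the atoms that react? The reaction as drawn joins two small molecules: `N#CC[N:2]=[N+:7]=[N-:4].C[C:6]#[C:3]C#N>>C[c:6]1[n:4][n:7][n:2](CC#N)[c:3]1C#N`

As drawn, from left to right, this step is a 1,3-dipolar cycloaddition of an azide to an alkyne.

What does the azide carry? It is a chain of three nitrogens, N2, N7 and N4. N2 bears a cyanomethyl group, a methylene carbon with a cyano group on it, so the cyano group stands one carbon away from the chain. N7, in the middle, bears the formal positive charge. N4, at the open end, bears the formal negative charge and carries no group.

What does the alkyne carry? Its triple bond joins C3 and C6. C6 bears a methyl group. C3 bears a cyano group, whose carbon is joined directly to C3. The two ends of this triple bond thus carry different groups.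

Which atoms are joined? The labels pair N2 with C3 and N4 with C6. Two bonds form, N2-C3 and N4-C6. The nitrogen with the cyanomethyl group is therefore joined to the carbon with the cyano group, and the bare nitrogen end to the carbon with the methyl group.

Which bonds already present change? N2-N7 and N7-N4 are drawn double in the azide and C3-C6 is drawn triple in the alkyne. All three come out of the step as aromatic bonds, with reduced bond order. The cyano groups, the methyl group and the methylene carbon take no part in these changes.

What is new in the product? It is one molecule with a new five-membered ring of three nitrogens and two carbons. The formal charges of the azide are gone. C6 now bears N4 beside its methyl group, and C3 now bears N2 beside its cyano group.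

Both barriers count from the separated molecules, at B3LYP-D3(BJ)/def2-SVP, with geometries and harmonic frequencies of that level, as ideal gases at 298.15 K and 1 atm each; in this class two molecules meet at the saddle point.

The Gibbs free energy of activation is the electronic barrier plus the changes in zero-point energy and thermal enthalpy, plus the entropy term, which is minus the temperature times the change in entropy.

A correction of +12.1 kcal/mol leads from 13.8 kcal/mol in electronic energy to 25.9 kcal/mol in free energy.

The entropy term alone comes to +11.8 kcal/mol: at the saddle point two molecules move as one unit, and free motion has turned into vibration.

In the 132 reactions counted for this class the median correction is +12.4 kcal/mol, four in five from +11.5 kcal/mol to +14.1 kcal/mol; here it lies inside that range.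

Adding 12.4 kcal/mol to the electronic barrier of each of these reactions gave the one in free energy to within 1.7 kcal/mol in at least four cases in five: the margin to keep.

For this reaction the sum is 26.2 kcal/mol, the computed barrier 25.9 kcal/mol: a gap of 0.3 kcal/mol, inside the margin.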